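Question: for the cycloaddition `Br[c:9]1[cH:8][cH:5]o[cH:6]1.COC(=O)[C:7](F)=[CH2:2]>>COC(=O)[C@:7]1(F)[C@@H:5]2O[C@@H:6]([C:9](Br)=[CH:8]2)[CH2:2]1`, how high is the barrier of one and the same saddle point when the energy is taken at several levels of theory?

Answer. Start with the drawn structures. The first reactant, `Br[c:9]1[cH:8][cH:5]o[cH:6]1`, is a ring of five atoms with one oxygen. C5 and C6 are the two carbons next to that oxygen, and each bears a hydrogen. C9 carries the bromine and is bonded to C6; C8 bears a hydrogen and is bonded to C5. The second reactant, `COC(=O)[C:7](F)=[CH2:2]`, has a double bond between C7 and C2. C7 carries both the fluorine and the methyl ester group, while C2 is a plain methylene end.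

In the product `COC(=O)[C@:7]1(F)[C@@H:5]2O[C@@H:6]([C:9](Br)=[CH:8]2)[CH2:2]1` two new bonds are present: C5-C7 forms and C6-C2 forms. C7-C2 drops to a single bond, and so do C5-C8 and C9-C6. C8-C9 rises to a double bond, with the bromine still on C9. The ring oxygen now bridges C5 and C6, so the product is bicyclic, and the carbon with fluorine and ester is bonded to C5, the end away from the bromine.

At the saddle point the reacting atoms C5, C8, C9, C6, C2 and C7 form a ring of six atoms; the approach is exo and the ester-bearing partner is s-cis. The saddle point and the minima on both sides were optimised at B3LYP-D3(BJ)/def2-SVP in the gas phase; every other level is a single point on those geometries.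

What is open is this. How high is the barrier at the level of the geometries? What does each of the other levels give for it? By how much does each differ from the level of the geometries?

One convention comes ahead of the numbers: energies are given in electronic energy at B3LYP-D3(BJ)/def2-SVP in the gas phase, unless something else is named, and a barrier is counted from the separated molecules. For the barrier itself, on the geometries optimised at B3LYP-D3(BJ)/def2-SVP, the saddle point's and those of the minima on both sides, the barrier in electronic energy above the separated molecules in the gas phase comes to 14.1 kcal/mol at B3LYP-D3(BJ)/def2-SVP, 18.8 kcal/mol at M06-2X/def2-TZVP, 13.8 kcal/mol at PBE0-D3(BJ)/def2-TZVP, 17.1 kcal/mol at ωB97X-D/def2-SVP and 20.8 kcal/mol at ωB97X-D/def2-TZVP.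

Next come the shifts against the level of the geometries, in the same order of levels. To begin, in electronic energy in the gas phase, the change from B3LYP-D3(BJ)/def2-SVP to M06-2X/def2-TZVP//B3LYP-D3(BJ)/def2-SVP raises the barrier, counted from the separated molecules, by 4.7 kcal/mol. Next in the row, in electronic energy in the gas phase, the change from B3LYP-D3(BJ)/def2-SVP to PBE0-D3(BJ)/def2-TZVP//B3LYP-D3(BJ)/def2-SVP moves the barrier, counted from the separated molecules, by 0.3 kcal/mol, which counts as about the same. Two levels remain. For the one, in electronic energy in the gas phase, the change from B3LYP-D3(BJ)/def2-SVP to ωB97X-D/def2-SVP//B3LYP-D3(BJ)/def2-SVP raises the barrier, counted from the separated molecules, by 3.1 kcal/mol. For the other, in electronic energy in the gas phase, the change from B3LYP-D3(BJ)/def2-SVP to ωB97X-D/def2-TZVP//B3LYP-D3(BJ)/def2-SVP raises the barrier, counted from the separated molecules, by 6.7 kcal/mol.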